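`C[C:4]#[N+:6][O-:1].C[C:5](C)=[CH:7]Cl`

Two bonds have to be made here: C4-C5 forms and O1-C7 forms. Nothing is broken outright. Alongside the two new bonds, C4-N6 drops to a double bond and C5-C7 drops to a single bond.

The partners are `C[C:4]#[N+:6][O-:1]` and `C[C:5](C)=[CH:7]Cl`. In the oxide, C4 carries a methyl group and is joined to N6, which in turn holds O1; N6 is drawn with the positive charge and O1 with the negative one. In the alkene, C5 carries two methyl groups, while C7 carries the chlorine and a hydrogen. The carbon end of the oxide meets the dimethyl carbon, and the oxygen end meets the chlorinated carbon. The product is `C[C:4]1=[N:6][O:1][C@@H:7](Cl)[C:5]1(C)C`, with the chlorine on the carbon next to the ring oxygen. At the saddle point the reacting atoms O1, N6, C4, C5 and C7 form a ring of five atoms.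

The saddle point and the minima on both sides were optimised at B3LYP-D3(BJ)/def2-SVP, and every other level is a single point on those structures. How high is the climb out of the two starting molecules? And how does the answer depend on the level named beside it? One convention comes before any energy: what follows is electronic energy at B3LYP-D3(BJ)/def2-SVP in the gas phase wherever nothing else is named, with each barrier counted from the separated molecules.

The shifts come ahead of the barriers, level by level. In the calculation, going from B3LYP-D3(BJ)/def2-SVP to M06-2X/6-31G(d)//B3LYP-D3(BJ)/def2-SVP, in electronic energy in the gas phase, raises the barrier, counted from the separated molecules, by 3.7 kcal/mol. Turning to the next level, going from B3LYP-D3(BJ)/def2-SVP to PBE0-D3(BJ)/def2-TZVP//B3LYP-D3(BJ)/def2-SVP, in electronic energy in the gas phase, raises the barrier, counted from the separated molecules, by 2.5 kcal/mol. For the third of them, going from B3LYP-D3(BJ)/def2-SVP to ωB97M-V/def2-TZVP//B3LYP-D3(BJ)/def2-SVP, in electronic energy in the gas phase, raises the barrier, counted from the separated molecules, by 4.5 kcal/mol.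

Now the barriers themselves, in the same order of levels: with the saddle point and the minima on both sides kept as optimised at B3LYP-D3(BJ)/def2-SVP, the barrier in electronic energy above the separated molecules in the gas phase comes to 14.5 kcal/mol at B3LYP-D3(BJ)/def2-SVP, 18.2 kcal/mol at M06-2X/6-31G(d), 17.0 kcal/mol at PBE0-D3(BJ)/def2-TZVP and 18.9 kcal/mol at ωB97M-V/def2-TZVP.

What does ring closure give back once both new bonds are in place? The geometry's own level has a reaction energy of -42.0 kcal/mol in electronic energy between the separate, relaxed molecules of the two sides at B3LYP-D3(BJ)/def2-SVP in the gas phase. The single points then give a reaction energy of -51.9 kcal/mol in electronic energy between the separate, relaxed molecules of the two sides at M06-2X/6-31G(d)//B3LYP-D3(BJ)/def2-SVP in the gas phase. Next stands a reaction energy of -45.2 kcal/mol in electronic energy between the separate, relaxed molecules of the two sides at PBE0-D3(BJ)/def2-TZVP//B3LYP-D3(BJ)/def2-SVP in the gas phase. The list of levels ends with a reaction energy of -49.3 kcal/mol in electronic energy between the separate, relaxed molecules of the two sides at ωB97M-V/def2-TZVP//B3LYP-D3(BJ)/def2-SVP in the gas phase.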